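Two molecules meet here, the dipole `CC(=O)/[CH:2]=[N+:5](/C)[O-:8]` and the alkene `CCO[C:4](C)=[CH2:3]`. In the dipole, C2 carries an acetyl group and a hydrogen and is double-bonded to N5, which bears a methyl group and a formal positive charge. O8 sits on N5 with a formal negative charge. In the alkene, the double bond runs from C3, a methylene end, to C4, and C4 carries both an ethoxy group and a methyl group.

Which atoms can join? The dipole offers its two ends, C2 and O8, the alkene offers C3 and C4, and these can be paired in two ways. In one pairing C2-C3 forms and O8-C4 closes the ring, giving `CCO[C@:4]1(C)[CH2:3][C@H:2](C(C)=O)[N:5](C)[O:8]1`, with the substituted carbon at oxygen. In the other pairing C2-C4 forms and O8-C3 closes the ring, giving `CCO[C@@:4]1(C)[CH2:3][O:8][N:5](C)[C@@H:2]1C(C)=O`, with the substituted carbon at carbon. The ring drawn in each product has five atoms. On every path the double bond C2-N5 drops to a single bond, and so does C3-C4.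

Each pairing comes in two orientations, exo and endo, named by the methyl group on the alkene: exo when it points away from the side of the dipole's middle atom, endo when it points to that side. That makes four paths from one pair of molecules.

How would the four barriers rank, judged from the structures alone? The forecaster reasoned that the dipole would be poor in electrons and the alkene rich in them. It reasoned that the filled orbital of the alkene would have its largest lobe on C3, and that C3 should therefore make the most favorable contact with C2. The forecaster expected positive character to build on C4 as C2-C3 formed, and the ethoxy oxygen could stabilize it there. The forecaster argued that the other pairing would join the fully substituted C4 to the acetyl-bearing C2, and that it would leave positive charge on C3 with nothing to stabilize it. The forecaster expected that both paths at oxygen would lie well below both paths at carbon. Within the oxygen pairing the forecaster thought that exo should lie below endo, on the mistaken premise that the exo approach would keep the groups on C4 away from the nitrogen methyl and the acetyl-bearing carbon; when the methyl on C4 points away from the nitrogen's side, the ethoxy group points to that side. For the carbon pairing the forecaster judged that the endo arrangement would be the worst contact between C4 and C2, and that endo at carbon would have the highest barrier of the four.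

Unless something else is named, barriers are counted from the separated molecules and given in electronic energy, in the gas phase, at ωB97M-V/def2-TZVP//B3LYP-D3(BJ)/def2-SVP. The blind forecast that the barriers would rise in the order the exo substituted carbon at oxygen path, the endo substituted carbon at oxygen path, the exo substituted carbon at carbon path and the endo substituted carbon at carbon path holds as far as the calculation tells them apart: in rising order of the barrier in electronic energy above the separated molecules at ωB97M-V/def2-TZVP//B3LYP-D3(BJ)/def2-SVP in the gas phase: the exo substituted carbon at oxygen path, 13.4 kcal/mol, and the endo substituted carbon at oxygen path, 14.2 kcal/mol, about the same; the exo substituted carbon at carbon path, 20.9 kcal/mol; the endo substituted carbon at carbon path, 23.2 kcal/mol.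

What do the saddle points behind these barriers look like? On all four paths the reacting atoms form a ring of five atoms there. The bond orders are of Wiberg's kind, in the IAO basis, at B3LYP-D3(BJ)/def2-SVP.

One saddle point has lengths of 2.27 Å for C2-C4 and 1.95 Å for O8-C3 at the transition state of the exo substituted carbon at carbon path. C2-C4 has made 38% of its change in bond order, and O8-C3 has made 48% of its change in bond order. The transition state of the exo substituted carbon at carbon path is central.

Turning to the other pairing, the optimised structure shows lengths of 2.15 Å for C2-C3 and 2.20 Å for O8-C4 at the transition state of the endo substituted carbon at oxygen path. C2-C3 has made 40% of its change in bond order, and O8-C4 has made 29% of its change in bond order. Placed on the path, the transition state of the endo substituted carbon at oxygen path is early.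

The exo orientation of that pairing comes with lengths of 2.13 Å for C2-C3 and 2.20 Å for O8-C4 at the transition state of the exo substituted carbon at oxygen path. C2-C3 has made 42% of its change in bond order, and O8-C4 has made 31% of its change in bond order. As for its place on the path, the transition state of the exo substituted carbon at oxygen path is early.

The remaining saddle point has lengths of 2.28 Å for C2-C4 and 1.96 Å for O8-C3 at the transition state of the endo substituted carbon at carbon path. C2-C4 has made 37% of its change in bond order, and O8-C3 has made 47% of its change in bond order. Here too the place on the path can be named: the transition state of the endo substituted carbon at carbon path is central.

How far apart do the paths stand? Within the pairing at oxygen, the barrier in electronic energy above the separated molecules at ωB97M-V/def2-TZVP//B3LYP-D3(BJ)/def2-SVP in the gas phase of the exo substituted carbon at oxygen path and that of the endo substituted carbon at oxygen path lie 0.8 kcal/mol apart, which counts as about the same. The exo substituted carbon at oxygen path and the endo substituted carbon at oxygen path lie too close to name a winner. Across the two pairings, the barrier in electronic energy above the separated molecules at ωB97M-V/def2-TZVP//B3LYP-D3(BJ)/def2-SVP in the gas phase of the exo substituted carbon at oxygen path lies 7.5 kcal/mol below that of the exo substituted carbon at carbon path. The exo orientations aside, the barrier in electronic energy above the separated molecules at ωB97M-V/def2-TZVP//B3LYP-D3(BJ)/def2-SVP in the gas phase of the exo substituted carbon at oxygen path lies 9.8 kcal/mol below that of the endo substituted carbon at carbon path. The series spans a range of 9.8 kcal/mol between the lowest and the highest value of the barrier in electronic energy above the separated molecules at ωB97M-V/def2-TZVP//B3LYP-D3(BJ)/def2-SVP in the gas phase in the series.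

A second set of barriers comes from the level of the geometries. Here the calculation has a barrier of 14.9 kcal/mol in electronic energy above the separated molecules at B3LYP-D3(BJ)/def2-SVP in the gas phase on the exo substituted carbon at carbon path, and beside it a barrier of 8.8 kcal/mol in electronic energy above the separated molecules at B3LYP-D3(BJ)/def2-SVP in the gas phase on the endo substituted carbon at oxygen path. Next to these stand a barrier of 8.2 kcal/mol in electronic energy above the separated molecules at B3LYP-D3(BJ)/def2-SVP in the gas phase on the exo substituted carbon at oxygen path and a barrier of 16.4 kcal/mol in electronic energy above the separated molecules at B3LYP-D3(BJ)/def2-SVP in the gas phase on the endo substituted carbon at carbon path.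

Each path ends in its own product; in rising order of the reaction energy in electronic energy between the separate, relaxed molecules of the two sides at ωB97M-V/def2-TZVP//B3LYP-D3(BJ)/def2-SVP in the gas phase: the exo substituted carbon at oxygen path, -37.5 kcal/mol, and the endo substituted carbon at oxygen path, -36.6 kcal/mol, about the same; the endo substituted carbon at carbon path, -26.3 kcal/mol, and the exo substituted carbon at carbon path, -26.0 kcal/mol, about the same.

Does the reaction energy go along with the barrier here?

Among the four paths, in every pair that differs in both, the lower barrier in electronic energy above the separated molecules at ωB97M-V/def2-TZVP//B3LYP-D3(BJ)/def2-SVP in the gas phase goes with the lower reaction energy between the separate, relaxed molecules of the two sides; in one further pair the barrier differs though the reaction energy does not.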